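A pentafluorophenyl group sits on one end of the allyl chain and a cyanate group on the other end in `Fc1c(F)c(F)c(/[CH:2]=[CH:5]/[CH2:1][O:8][C:6]#[N:7])c(F)c1F>>Fc1c(F)c(F)c([C@@H:2]([N:7]=[C:6]=[O:8])[CH:5]=[CH2:1])c(F)c1F`. As drawn, from left to right, this step is a [3,3]-sigmatropic rearrangement of an allylic cyanate or thiocyanate to an isocyanate or isothiocyanate.

The chain of the reactant runs C1, C5, C2. C1 is a methylene carbon and carries O8. O8 is bonded to C6, the carbon of the cyano group, and C6 has a triple bond to N7. C5 and C2 are the two alkene carbons, drawn trans, with one hydrogen each. C2 is bonded directly to the pentafluorophenyl group, whose ring has fluorine on all five of its other carbons. The product carries an isocyanate group on C2, attached through N7, and its chain ends in a vinyl group with C1 as the methylene end. N7-C2 is the new bond, and O8-C1 breaks. C1-C5 rises to a double bond, and C5-C2 drops to a single bond. C6-O8 rises to a double bond, and N7-C6 drops from a triple bond to a double bond. In the product C2 has four different partners: hydrogen, N7, C5 and the pentafluorophenyl group. It is a stereocentre, drawn as one configuration. At the saddle point the reacting atoms form a ring of six atoms: C1, C5, C2, N7, C6 and O8.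

A barrier is counted from the reactant at its lowest located minimum; the structures are the gas-phase ones throughout, and a solvent model is laid on them in single-point calculations; the barriers told here are electronic energies, all at B3LYP-D3(BJ)/def2-SVP. This step has a barrier of 12.7 kcal/mol in a conductor-like polarizable continuum model of acetonitrile and one of 12.4 kcal/mol in the SMD (solvation model based on density) continuum model of acetonitrile; that makes a shift of -0.3 kcal/mol. Among the steps counted for the class, 384 in all, a median shift of -0.7 kcal/mol is found, and a span of -1.3 kcal/mol to -0.3 kcal/mol for eight of ten; this step belongs to those counted and lies at the upper edge of that span. If a further step of this class is in question, the class's rule gives that step's barrier in the SMD model of acetonitrile as the one in the conductor-like model of acetonitrile less 0.7 kcal/mol; the margin on that is 0.6 kcal/mol, the farthest that the span runs from its median; the margin is as wide as the shift scatters in the class and says nothing of a model's accuracy; more than half of the median shift is margin here (0.6 kcal/mol of 0.7 kcal/mol): the direction carries to a further step, the size much less so. This step's barrier by the rule is 12.7 kcal/mol less 0.7 kcal/mol, which is 12.0 kcal/mol; computed in the SMD model of acetonitrile, the barrier is 12.4 kcal/mol; the two lie 0.4 kcal/mol apart, inside the margin; had nothing been taken off, only 0.3 kcal/mol would lie between the two: this step is served better without the rule.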